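Which bonds change in `O=C([C@H]1C[C@@H:4]2[C:8](=O)[O:3][C@H:9]1[CH:6]=[CH:7]2)C(F)(F)F>>O=[C:8]=[O:3].O=C([C@H]1C[CH:4]=[CH:7][CH:6]=[CH:9]1)C(F)(F)F`, and how high is the barrier of this step? Two bonds have to break, C4-C8 and C9-O3, and the bonds to be made are second bonds between atoms that are already joined. The step drawn here, read from left to right, is a retro-Diels-Alder loss of carbon dioxide from the bicyclic adduct of a 2-pyrone and an alkene.

The reactant `O=[C:8]1[O:3][C@H:9]2[CH:6]=[CH:7][C@@H:4]1C[C@@H]2C(=O)C(F)(F)F` is a bicyclic lactone with two bridgeheads, C4 and C9, each bearing one hydrogen. Three bridges of two atoms each join them. One is the lactone bridge: C8 carries the carbonyl oxygen and is bonded to C4, and O3 is bonded to C9. Another is the alkene bridge, with C7 on C4, C6 on C9 and a double bond between C7 and C6. The third holds two unlabelled carbons: a methylene group on C4 and, on C9, a ring carbon bearing one hydrogen and the trifluoroacetyl group.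

C8 and O3 leave as carbon dioxide, `O=[C:8]=[O:3]`, where O3-C8 rises to a double bond and C8 now bears two double bonds to oxygen. The other product is the cyclohexadiene `O=C([C@@H]1[CH:9]=[CH:6][CH:7]=[CH:4]C1)C(F)(F)F`. In its ring, C4-C7 and C6-C9 each rise to a double bond and C7-C6 drops to a single bond. C4 and C9, the former bridgeheads, are now alkene carbons.

Electronic energies in the gas phase, barriers from the reactant at its lowest located minimum; both levels on geometries from B3LYP-D3(BJ)/def2-SVP. At M06-2X/def2-TZVP this step's barrier is 40.9 kcal/mol, at ωB97M-V/def2-TZVP 40.3 kcal/mol: a move by -0.6 kcal/mol. In its class, 244 steps computed alike, the same change comes to -0.5 kcal/mol in the median and to between -0.7 kcal/mol and -0.2 kcal/mol in eight of ten: this step lies inside that span. With the median of the class added, the barrier at M06-2X/def2-TZVP met the one at ωB97M-V/def2-TZVP within 0.3 kcal/mol in eight of ten or more of the counted steps; the same sum and allowance serve for a next step computed alike. Taken as it is, this step's barrier at M06-2X/def2-TZVP misses the one at ωB97M-V/def2-TZVP by 0.6 kcal/mol; with the median added the sum reads 40.4 kcal/mol and misses by 0.1 kcal/mol: within the allowance. This step does not belong to the 244 steps counted.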